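On the ring side of the reaction `CCO[c:2]1nc[cH:1][n:6][n:5]1.CC(C)(F)[C:9]#[CH:4]>>CCO[c:2]1nc[cH:1][c:9](C(C)(C)F)[cH:4]1.[N:6]#[N:5]`, C2 carries an ethoxy group through its oxygen and C1 carries one hydrogen; on the alkyne side, C9 carries a carbon bearing two methyl groups and one fluorine, and C4 carries one hydrogen. The step drawn here, read from left to right, is a Diels-Alder reaction of a triazine or pyridazine with an alkyne in which dinitrogen leaves in the same kinetic step. From the saddle point the path followed at this level leads down to the aromatic ring and dinitrogen and passes the bicyclic adduct's geometry without stopping at a minimum. The ring partner, `CCO[c:2]1nc[cH:1][n:6][n:5]1`, is a six-membered ring of three carbons and three nitrogens. N5 and N6 are neighbours and link C2 to C1 along one side of the ring, with N5 bonded to C2 and N6 bonded to C1. Along the other side, the third nitrogen and a further ring carbon, both unlabelled, link the same two atoms. The other partner, `[CH:4]#[C:9]C(C)(C)F`, is a terminal alkyne, with C4 as its end carbon and C9 as the inner carbon of the triple bond. Two bonds form: C2-C4 joins the alkyne end to the ethoxy-bearing ring carbon, and C1-C9 joins the substituted alkyne carbon to the hydrogen-bearing ring carbon. Two bonds break, C2-N5 and N6-C1, and N5 and N6 leave as dinitrogen, `[N:6]#[N:5]`, with a triple bond between them, while the C4-C9 triple bond becomes an aromatic ring bond. The new ring in `CCO[c:2]1[cH:4][c:9](C(C)(C)F)[cH:1]cn1` is a pyridine whose one nitrogen is the unlabelled atom of the triazine, with C4 and C9 standing where N5 and N6 stood. Gas phase, electronic energies, barriers from the separated molecules; the geometries come from B3LYP-D3(BJ)/def2-SVP. This step's barrier is 19.7 kcal/mol at B3LYP-D3(BJ)/def2-SVP and 24.2 kcal/mol at B3LYP-D3(BJ)/def2-TZVP: it moves by +4.5 kcal/mol. The median move among 296 steps of its class computed alike is +3.5 kcal/mol; between +2.7 kcal/mol and +5.0 kcal/mol fall eight of ten moves: this step lies inside that span. The B3LYP-D3(BJ)/def2-TZVP barrier of a next step computed alike is estimated from its B3LYP-D3(BJ)/def2-SVP barrier by adding the class's median, and 1.5 kcal/mol is the allowance: eight of ten or more of the steps counted came within the allowance. If nothing is added, this step's barrier at B3LYP-D3(BJ)/def2-SVP is 4.5 kcal/mol off the one at B3LYP-D3(BJ)/def2-TZVP; with the median added the sum reads 23.2 kcal/mol and misses by 1.0 kcal/mol: within the allowance. This step belongs to the 296 steps counted.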